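`CCC(=O)[C:5](=[O:3])[CH:10]=[C:6]=[O:2].C[C:1](C(F)(F)F)=[O:7]`

Two bonds have to be made, O3-C1 and C6-O7, in `CCC(=O)[C:5](=[O:3])[CH:10]=[C:6]=[O:2].C[C:1](C(F)(F)F)=[O:7]>>CCC(=O)[C:5]1=[CH:10][C:6](=[O:2])[O:7][C@:1](C)(C(F)(F)F)[O:3]1`. As drawn, from left to right, this step is a [4+2] cycloaddition of an alpha-oxoketene with a carbonyl compound to a 1,3-dioxin-4-one. The ketene partner is `CCC(=O)[C:5](=[O:3])[CH:10]=[C:6]=[O:2]`, an open chain. C6 is its ketene carbon, double-bonded to O2 and to C10. C10 carries one hydrogen and is joined to C5. C5 is a ketone carbon with O3 as its oxygen, and its remaining bond goes to a second carbonyl carbon, which carries no label and bears an ethyl group. The carbonyl partner is `C[C:1](=[O:7])C(F)(F)F`, a ketone in which C1, double-bonded to O7, bears a methyl group and a trifluoromethyl group.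

The two new bonds join the molecules at both ends of the oxoketene unit: O3 bonds to C1, and O7 bonds to C6. The unit O3, C5, C10, C6 supplies four atoms and the ketone supplies two. As drawn, no bond has to be broken outright. O3-C5 drops to a single bond, C10-C6 drops to a single bond, and C1-O7 drops to a single bond, while C5-C10 rises to a double bond.

New in `CCC(=O)[C:5]1=[CH:10][C:6](=[O:2])[O:7][C@:1](C)(C(F)(F)F)[O:3]1` is a six-membered ring that holds two oxygens on C1. C1 now bears these two oxygens, the methyl group and the trifluoromethyl group, and it is drawn as a stereocentre. C6 now bears O7 beside its carbonyl oxygen O2, and the ethyl ketone group stays on C5.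

Electronic energies in the gas phase, barriers from the complex of the two partners; both levels on geometries from B3LYP-D3(BJ)/def2-SVP. From the separated molecules this step's barrier at M06-2X/def2-TZVP reads 7.4 kcal/mol; they first bind to a complex 5.5 kcal/mol below them, and from that complex the barriers here are counted. This step's barrier reads 12.9 kcal/mol at M06-2X/def2-TZVP and 11.5 kcal/mol at ωB97M-V/def2-TZVP, a move by -1.4 kcal/mol. That move has a median of -1.1 kcal/mol in its class (248 steps computed alike) and runs from -1.5 kcal/mol to -0.7 kcal/mol in eight of ten: this step lies inside that span. Add the class's median to a barrier at M06-2X/def2-TZVP: in eight of ten or more of these steps the sum lay within 0.4 kcal/mol of the barrier at ωB97M-V/def2-TZVP; on a next step of the class allow for as much. On this step itself 12.9 kcal/mol with the median added gives 11.8 kcal/mol, 0.3 kcal/mol from the 11.5 kcal/mol at ωB97M-V/def2-TZVP: within that allowance; without the median added the miss is 1.4 kcal/mol; this step is one of the 248 steps counted.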